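The substrate `O=C([C@H:7]1[CH:8]=[CH:3][CH2:2][S:4]1(=O)=O)C(F)(F)F` is a five-membered ring of four carbons and one sulfur. S4 carries two oxygens and is bonded to C7 and C2, so the ring is a cyclic sulfone. C7 bears one hydrogen and a trifluoroacetyl group, whose carbonyl carbon is attached directly to the ring, so C7 stands next to both the sulfur and that carbonyl and is a stereocentre. C2 is a methylene carbon with nothing on it but two hydrogens. C8 and C3 each bear one hydrogen and are joined by the double bond of the ring, so C8 lies next to the substituted carbon and C3 next to the methylene. The step as drawn is `O=C(C(F)(F)F)[C@H:7]1[CH:8]=[CH:3][CH2:2][S:4]1(=O)=O>>O=C(C(F)(F)F)/[CH:7]=[CH:8]\[CH:3]=[CH2:2].O=[S:4]=O`. Comparing the two sides, S4 leaves with its two oxygens as sulfur dioxide, `O=[S:4]=O`, and the four ring carbons remain as the open chain `[CH2:2]=[CH:3]/[CH:8]=[CH:7]\C(=O)C(F)(F)F`. Two bonds break, C7-S4 and C2-S4, and both end at the same sulfur atom. C8-C3 drops to a single bond, and C7-C8 and C3-C2 each rise to a double bond. The one double bond of the ring is thereby replaced by two double bonds in the open carbon chain. The trifluoroacetyl group stays on C7 with its bonds unchanged, so the chain is a diene with the carbonyl at one end and the methylene C2 at the other. C7 ends with three neighbours, so its stereocentre is gone. In the product as drawn, the carbonyl carbon and C3 stand cis across C7-C8. In the transition state of the step, the carbonyl of the trifluoroacetyl group is s-cis to the forming C7-C8 double bond. Each number in a solvent rests on single points at the gas-phase geometries, in electronic energy at B3LYP-D3(BJ)/def2-SVP, and is set against the gas phase; the barrier is counted from the minimum at the reactant end of the path; up to 0.5 kcal/mol counts as about the same. The calculation gives a barrier of 16.4 kcal/mol in the gas phase. Acetonitrile raises the barrier by 1.6 kcal/mol in the conductor-like model and raises it by 1.7 kcal/mol in SMD. Toluene raises the barrier by 0.9 kcal/mol in the conductor-like model and raises it by 0.8 kcal/mol in SMD. In the conductor-like model the barrier comes out 0.7 kcal/mol higher in acetonitrile than in toluene. Charges are IAO charges. The labelled atoms are, as drawn, the five ring atoms S4, C2, C3, C8 and C7: C7-S4 and C2-S4 break, C7-C8 and C3-C2 each rise to a double bond, and C8-C3 drops to a single bond. At the transition state the labelled atoms bear 0.61 e less charge, signs aside, than at the reactant end of the path. Take 100 steps computed alike whose labelled atoms bear over 0.10 e less charge, signs aside, at the transition state: acetonitrile in the conductor-like model lowers the barrier in 31 of them, leaves it about the same in 38 and raises it in 31; this step is among the 31 with the higher barrier; in SMD acetonitrile raises this step's barrier. B3LYP-D3(BJ)/def2-SVP puts this step's gas-phase barrier too low: on the same geometries ωB97M-V/def2-TZVP gives 31.1 kcal/mol.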